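`CC(C)O/[CH:2]=[CH:4]\[CH2:6][O:7][C:9]#[N:5]>>CC(C)O[C@@H:2]([CH:4]=[CH2:6])[N:5]=[C:9]=[O:7]`

`Brc1ccc(/[CH:2]=[CH:4]\[CH2:6][O:7][C:9]#[N:5])cc1>>Brc1ccc([C@@H:2]([N:5]=[C:9]=[O:7])[CH:4]=[CH2:6])cc1`

Each of the two reactions drawn here, read from left to right, is a [3,3]-sigmatropic rearrangement of an allylic cyanate or thiocyanate to an isocyanate or isothiocyanate.

The isopropoxy member and the 4-bromophenyl member share one reacting chain. C2 and C4 are joined by a carbon-carbon double bond, C4 is attached to the methylene carbon C6, and C6 carries O7. O7 in turn carries the cyano group, in which C9 is triple-bonded to N5. Each molecule is therefore an allylic cyanate. In both reactions, the new bond N5-C2 forms and O7-C6 breaks. In the same step, C4-C2 drops to a single bond, C6-C4 rises to a double bond, C9-O7 rises to a double bond, and N5-C9 drops to a double bond.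

The one group that is changed stands on C2. The isopropoxy member has an isopropoxy group there, bound through its oxygen. The 4-bromophenyl member has a 4-bromophenyl group there, bound through a ring carbon, with bromine on the ring position opposite that carbon. The changed group therefore sits directly on an atom at which a bond forms. Each product is an isocyanate: N5 stands on C2, and C9 is double-bonded to both N5 and O7. C2 also bears one hydrogen, the changed group and a vinyl group made up of C4 and the terminal methylene C6.

The two barriers have the same kind of zero: the reactant at its lowest located minimum; each structure is the one optimised in the gas phase, with the solvent model added by a single-point calculation; gaps of 1.0 kcal/mol or less are left uncalled; electronic energy and the level B3LYP-D3(BJ)/def2-SVP apply to every barrier here.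

In the gas phase one finds a barrier of 9.3 kcal/mol for the isopropoxy member and of 14.5 kcal/mol for the 4-bromophenyl member; the gap is 5.2 kcal/mol, and the lower barrier is the isopropoxy member's.

The isopropoxy member's barrier stands at 7.5 kcal/mol and the 4-bromophenyl member's at 13.7 kcal/mol in a conductor-like polarizable continuum model of toluene: the two lie 6.2 kcal/mol apart, and the isopropoxy member has the lower barrier.

The change from the gas phase to the conductor-like model of toluene moves the isopropoxy member's barrier by -1.8 kcal/mol and the 4-bromophenyl member's by -0.8 kcal/mol: the gap (the 4-bromophenyl member's barrier less the isopropoxy member's) goes from +5.2 kcal/mol to +6.2 kcal/mol and so moves by 1.0 kcal/mol.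

Taking the counted pairs of the class together, 206 pairs of 148 reactions, a single barrier moves by a median of 0.6 kcal/mol, the gap of a pair by a median of 0.4 kcal/mol, signs left aside; eight of ten gaps stay within 1.1 kcal/mol; where the gap is called in the gas phase, in 141 pairs, the order holds in the conductor-like model of toluene in 137, turns in none and is too close to call in 4; this pair is one of those counted.

Should a further pair of this class come up, the gap in the conductor-like model of toluene is usually found within 1.1 kcal/mol of the gap in the gas phase; a barrier by itself moves by 0.6 kcal/mol in the median, more than a gap (0.4 kcal/mol) but less than twice as far; what is counted is what the change of medium does to a pair's gap, not the error of the continuum model.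

For this pair the gap's move is 1.0 kcal/mol: within the 1.1 kcal/mol that covers eight cases of ten; and the order stands: the lower barrier is the isopropoxy member's in the gas phase and in the conductor-like model of toluene.

How often such an estimate holds was counted on some computed cases of the class; for further cases it may hold less often.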